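The propyl member: `CCC[C:1]#[N+:6][CH-:10][C:9]1=[C:2]([CH3:3])CCC1>>CCC/[CH:1]=[N:6]/[CH:10]=[C:9]1/CCC[C:2]1=[CH2:3]`

The methoxymethyl member: `COC[C:1]#[N+:6][CH-:10][C:9]1=[C:2]([CH3:3])CCC1>>COC/[CH:1]=[N:6]/[CH:10]=[C:9]1/CCC[C:2]1=[CH2:3]`

As drawn, from left to right, either reaction is a [1,6] shift of hydrogen from a methyl group, cis to the dipole on the far carbon of the vinyl group, to the nitrile carbon of a C-vinyl nitrile ylide, giving a 2-azatriene.

Same in both: a five-membered carbon ring holds the double bond C2-C9, C2 bears the methyl carbon C3, and C9 bears C10. From C10 the chain runs on to N6 and C1, with a formal plus on N6, a formal minus on C10, and a triple bond drawn between N6 and C1. H3 is one of the three hydrogens on C3. In the propyl member and the methoxymethyl member alike, H3-C1 forms and H3-C3 breaks. C3-C2 rises to a double bond, C9-C10 rises to a double bond, and C2-C9 drops to a single bond. The one change sits directly on C1, an atom that takes up a new bond: the propyl member has a straight three-carbon chain there, and the methoxymethyl member has a methylene on C1 carrying a methoxy group, which puts an oxygen atom two bonds from C1. Each product is neutral. Its ring still has five atoms, with C3 as a methylene end on C2 and with C10 doubly bonded to C9. N6 is doubly bonded to C1, which now carries the former H3 and the propyl or methoxymethyl group.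

The energies at both levels rest on the geometries optimised at B3LYP-D3(BJ)/def2-SVP; the two barriers have the same kind of zero: the reactant at its lowest located minimum; electronic energy and the gas phase apply to every barrier here; a gap is called only where it is larger than 1.0 kcal/mol.

At B3LYP-D3(BJ)/def2-SVP, the propyl member has a barrier of 14.1 kcal/mol and the methoxymethyl member one of 15.3 kcal/mol; the gap is 1.2 kcal/mol, and the lower barrier is the propyl member's.

At ωB97M-V/def2-TZVP the calculation gives 17.0 kcal/mol for the propyl member and 18.7 kcal/mol for the methoxymethyl member, a gap of 1.7 kcal/mol with the propyl member as the lower.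

The change from B3LYP-D3(BJ)/def2-SVP to ωB97M-V/def2-TZVP moves the propyl member's barrier by +2.9 kcal/mol and the methoxymethyl member's by +3.4 kcal/mol; the gap, the methoxymethyl member's barrier less the propyl member's, goes from +1.2 kcal/mol to +1.7 kcal/mol: a move of 0.5 kcal/mol.

Over 123 counted pairs, made of 113 reactions of this class, the median size of a barrier's move is 2.9 kcal/mol, that of a gap's move 0.4 kcal/mol; 0.7 kcal/mol or less is the move of eight gaps in ten; taken over the 40 pairs whose gap is called at B3LYP-D3(BJ)/def2-SVP: the same order at ωB97M-V/def2-TZVP in 31, the other order in none, too close to call in 9; this pair is among those counted.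

If a further pair of this class is in question, the gap at ωB97M-V/def2-TZVP is usually found within 0.7 kcal/mol of the gap at B3LYP-D3(BJ)/def2-SVP; a barrier by itself moves by 2.9 kcal/mol in the median, at least twice as far as a gap (0.4 kcal/mol); how true either level is lies outside these numbers.

This pair's own move of the gap, 0.5 kcal/mol, lies within the 0.7 kcal/mol that covers eight cases of ten; the order of the two holds, with the propyl member the lower at B3LYP-D3(BJ)/def2-SVP as at ωB97M-V/def2-TZVP.

How often such an estimate holds was counted on some computed cases of the class; for further cases it may hold less often.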